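The trifluoromethyl member: `C[N+:4]([B-:7](F)(F)[CH2:6][C:5](C(F)(F)F)=[CH2:8])=[CH2:1]>>C[N:4]([B:7](F)F)[CH2:1][CH2:8][C:5](C(F)(F)F)=[CH2:6]`

The 2-furyl member: `C[N+:4]([B-:7](F)(F)[CH2:6][C:5](c1ccco1)=[CH2:8])=[CH2:1]>>C[N:4]([B:7](F)F)[CH2:1][CH2:8][C:5](c1ccco1)=[CH2:6]`

The pair shown is made of two reactions of a single class: each time, from left to right as drawn, a transfer of the allyl group from boron to the imine carbon within the adduct of an allylborane with an imine, over a ring of six, giving an aminoborane.

Same in both reactions: the chain of six labelled atoms, C1, N4, B7, C6, C5, C8, and the drawn changes along it. Left-hand side, each member: an adduct with a positive charge on N4 and a negative charge on B7. N4 bears a methyl group, is double-bonded to the methylene C1 and single-bonded to B7. B7 carries two fluorines and the methylene C6. C6 is joined to C5, and C5 is double-bonded to the methylene end C8. Right-hand side, each member: an aminoborane with no formal charges, its boron bearing the two fluorines and bonded to N4.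

New on the right: the C8-C1 single bond. Also, C5-C6 rises to a double bond. Gone: the C6-B7 bond. N4-C1 drops to a single bond, and so does C8-C5.

The one changed group: a trifluoromethyl group in the trifluoromethyl member, a 2-furyl group in the 2-furyl member. It stands on C5 on both sides. C5 is itself an atom with changing bonds, C5-C6 and C8-C5, and it is next to C6 and C8, the carbons of the broken C6-B7 and the new C8-C1.

Reaction energies are ranked with their signs, the more negative being the lower, and not ranked at 1.0 kcal/mol or less apart; the four numbers rest on the structures optimised at B3LYP-D3(BJ)/def2-SVP; a reaction energy is, for both members, the difference between the reactant and the product, each at its lowest located minimum, left-hand side subtracted from right-hand side; only the level changes; the reaction energies stay electronic and in the gas phase.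

At M06-2X/def2-TZVP, -22.3 kcal/mol is computed as the reaction energy of the trifluoromethyl member, -24.0 kcal/mol as that of the 2-furyl member; the 2-furyl member's reaction energy is the lower of the two, by 1.7 kcal/mol.

For the reaction energy at ωB97M-V/def2-TZVP the calculation returns -22.1 kcal/mol for the trifluoromethyl member and -24.0 kcal/mol for the 2-furyl member; the difference comes to 1.9 kcal/mol, and the lower value belongs to the 2-furyl member.

On paper, the 2-furyl member's reaction forwards and the trifluoromethyl member's backwards add up to an exchange, whose energy is the 2-furyl member's reaction energy less the trifluoromethyl member's.

The trifluoromethyl member's reaction energy shifts by +0.2 kcal/mol between M06-2X/def2-TZVP and ωB97M-V/def2-TZVP; the 2-furyl member's shifts by 0.0 kcal/mol; the difference between the two changes by 0.2 kcal/mol, from -1.7 kcal/mol to -1.9 kcal/mol.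

Within the class (182 counted pairs from 134 reactions), by size, reaction energies shift by 0.3 kcal/mol in the median and differences change by 0.2 kcal/mol; eight in ten differences change by no more than 0.3 kcal/mol; a lower member is named at M06-2X/def2-TZVP in 128 pairs; at ωB97M-V/def2-TZVP that member stays lower in 113, gives way in none, and the call is too close in 15; this pair was itself counted for the class.

If a pair is a new one of this class, no correction is applied: the difference at M06-2X/def2-TZVP is taken over at ωB97M-V/def2-TZVP, and eight times out of ten that misses by 0.3 kcal/mol or less; in 113 of the 128 ranked pairs the lower member stays the same; single reaction energies are shifted more, but less than twice as much: 0.3 kcal/mol against 0.2 kcal/mol in the median; what is measured is the change of level, not the error of either level.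

This pair: a change of 0.2 kcal/mol in the difference, within the 0.3 kcal/mol that covers eight pairs in ten; the 2-furyl member stays the lower member, at M06-2X/def2-TZVP and at ωB97M-V/def2-TZVP.

How often such an estimate holds was counted on some computed cases of the class; for further cases it may hold less often.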